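The forecaster's first thought on seeing `CCO[C:7]1=[C:3](C)[N:1](C)[C:5](=[O:4])[C:6]1=[O:9]>>CCO[C:7](/[C:3](C)=[N:1]/C)=[C:6]=[O:9].[C-:5]#[O+:4]` was that C5 would leave as carbon monoxide with both of its ring bonds severed in one uneven event. As drawn, from left to right, this step is a loss of carbon monoxide from a pyrrole-2,3-dione to an imidoylketene.

What does the drawing hold? The reactant is a five-membered ring of N1, C3, C7, C6 and C5. C7 carries the ethoxy group, C3 a methyl group and N1 a second methyl group. C5 and C6 are neighbouring carbonyl carbons, with O4 on C5 and O9 on C6. Two bonds break, N1-C5 and C5-C6, and C5 departs with O4 as carbon monoxide. In the open chain that stays, N1-C3 rises to a double bond, C7-C3 drops to a single bond and C6-C7 rises to a double bond, while in the carbon monoxide C5-O4 rises to a triple bond.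

Which of the two bonds at C5 should stretch further? The forecaster judged C5-C6 to be weakened by repulsion between two electron-poor centres. The forecaster reasoned that the nitrogen lone pair would strengthen N1-C5 by donation into the carbonyl at C5. The forecaster expected C5-C6 to be stretched further at the transition state than N1-C5. The forecaster expected N1-C5 to be only beginning to stretch there.

Where on the path should the saddle point stand? The forecaster pictured the ketene geometry as only partly developed at that point. The forecaster concluded that a late C5-C6 and an early N1-C5 would average to a central transition state.

How high should the climb be? The forecaster reasoned that the ethoxy group on C7 and the methyl group on C3 would push electron density toward C6 and ease the way to the ketene. The forecaster thought that the nitrogen lone pair would be ready to turn into the imine with C3. The forecaster argued that pulling carbon monoxide out of a stable ring would still demand a large distortion. The forecaster inferred a figure for the barrier from these opposing influences.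

Now the calculation. How long is N1-C5 at the saddle point? The optimised structures give N1-C5 measuring 1.38 Å at the reactant end of the path and N1-C5 measuring 2.17 Å at the transition state. The forecast of 1.72 Å for N1-C5 was 0.45 Å too short.

And C5-C6? The same path carries C5-C6 measuring 1.57 Å at the reactant end of the path and C5-C6 measuring 2.39 Å at the transition state. The forecast of 2.05 Å for C5-C6 was 0.34 Å too short.

The next question concerns bonding, and here by bond order is meant the Wiberg bond order in the IAO basis, by charge the IAO charge, at B3LYP-D3(BJ)/def2-SVP. What is left of the two breaking bonds? The saddle point has N1-C5 with a bond order of 0.27 at the transition state and C5-C6 with a bond order of 0.18.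

What has happened in the rest of the molecule at that same point? The open chain shows N1-C3 with a bond order of 1.71, C6-C7 with a bond order of 1.48 and C7-C3 with a bond order of 1.11. The two carbon-oxygen bonds show C5-O4 with a bond order of 2.35 and C6-O9 with a bond order of 2.02.

Where does that place the saddle point on the path? N1-C5 has made 79% of its change in bond order, and C5-C6 has made 80% of its change in bond order. On average the two breaking bonds stand at 79% of their change in bond order, and the pair reaches a synchronicity of 0.99 at the transition state. The cleavage is thus more even than the forecaster expected, with N1-C5 further along than forecast. Along the path the bonds change in one stage. The blind forecast that the transition state would be central does not hold: the transition state is late.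

What remains is the energy. Barriers are counted from the reactant at its lowest located minimum; unless something else is named they are given in electronic energy, in the gas phase, at ωB97M-V/def2-TZVP//B3LYP-D3(BJ)/def2-SVP. The balance between the two ends of the step comes to a reaction energy of 38.7 kcal/mol in electronic energy between the separate, relaxed molecules of the two sides at ωB97M-V/def2-TZVP//B3LYP-D3(BJ)/def2-SVP in the gas phase. The climb to the saddle point comes out as a 49.4 kcal/mol barrier in electronic energy above the reactant at its lowest located minimum at ωB97M-V/def2-TZVP//B3LYP-D3(BJ)/def2-SVP in the gas phase. The blind forecast of 37.0 kcal/mol for the barrier in electronic energy above the reactant at its lowest located minimum at ωB97M-V/def2-TZVP//B3LYP-D3(BJ)/def2-SVP in the gas phase was 12.4 kcal/mol too low.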